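`[BH3-:8][NH3+:3].COC[C:6](c1ccc(Cl)cc1)=[O:4]>>[BH2:8][NH2:3].COC[C@@H:6](c1ccc(Cl)cc1)[OH:4]`

`[BH3-:8][NH3+:3].COC[C:6](c1ccc(F)cc1)=[O:4]>>[BH2:8][NH2:3].COC[C@@H:6](c1ccc(F)cc1)[OH:4]`

The pair shown is made of two reactions of a single class: from left to right as drawn, a transfer of two hydrogens from an amine borane to a carbonyl group each time.

Single change between the two: the 4-chlorophenyl member has chlorine on the aryl ring, and the 4-fluorophenyl member has fluorine at that position. The bond changes are the same in both, so one account covers them. Left-hand side: two molecules. One is the amine borane, with B8 bonded to N3, three hydrogens on each, a formal negative charge on B8 and a formal positive charge on N3. The other is the ketone, where C6 carries the carbonyl oxygen O4, the halogen-bearing aryl ring and a methoxymethyl group. Right-hand side: again two molecules. One is the boron-nitrogen compound, with two hydrogens on each of B8 and N3 and no formal charges. The other is the secondary alcohol, with C6 as a drawn stereocentre. New on the right: H3-O4 forms, and H8-C6 forms. Gone on the right: H3-N3 breaks, and B8-H8 breaks. C6-O4 drops to a single bond. The halogen stands away from every atom whose bonds change: on the ring carbon opposite the one bonded to C6, on both sides of each reaction.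

The structures of reactants and products were optimised once, in the gas phase, and both media use them; either member's reaction energy is a difference between the separate, relaxed molecules of the two sides: right-hand side less left-hand side; lower means further towards the negative; at 1.0 kcal/mol or less apart, two reaction energies are too close to call; the reaction energies compared are electronic ones, from the single level B3LYP-D3(BJ)/def2-SVP.

In the gas phase, -19.5 kcal/mol is computed as the reaction energy of the 4-chlorophenyl member, -17.6 kcal/mol as that of the 4-fluorophenyl member: the 4-chlorophenyl member is lower in reaction energy by 1.9 kcal/mol.

For the reaction energy in a conductor-like polarizable continuum model of toluene the calculation returns -13.8 kcal/mol for the 4-chlorophenyl member and -11.9 kcal/mol for the 4-fluorophenyl member; the two differ by 1.9 kcal/mol, with the 4-chlorophenyl member the lower.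

Run the 4-fluorophenyl member's reaction forwards and the 4-chlorophenyl member's backwards, on paper: the energy of that exchange is the 4-fluorophenyl member's reaction energy less the 4-chlorophenyl member's.

The 4-chlorophenyl member's reaction energy shifts by +5.7 kcal/mol between the gas phase and the conductor-like model of toluene; the 4-fluorophenyl member's shifts by +5.7 kcal/mol; the difference is +1.9 kcal/mol both times: unchanged to the tenth.

The count for this class covers 271 pairs built from 249 reactions: a pair's difference changes by a median of 0.4 kcal/mol, against 5.8 kcal/mol for a reaction energy alone, both as sizes; in eight pairs out of ten the change is 0.7 kcal/mol or less; of 198 pairs with a lower member in the gas phase, that member is still the lower in the conductor-like model of toluene in 190, the other one in none, and the call is too close in 8; this pair is part of that count.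

If a further pair from the class is to be judged, the difference in the gas phase is kept as the estimate in the conductor-like model of toluene, with 0.7 kcal/mol either way covering eight cases out of ten; the lower member stays the lower in 190 of 198 pairs that can be ranked; for a single reaction energy the median shift is 5.8 kcal/mol, two times the difference's 0.4 kcal/mol or more; whether the continuum model is right in itself, these counts do not say.

The rule holds exactly here: the difference is the same to the tenth at both settings; and the 4-chlorophenyl member keeps the lower reaction energy from the gas phase to the conductor-like model of toluene.

How often such an estimate holds was counted on some computed cases of the class; for further cases it may hold less often.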